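Which bonds change in `Fc1ccccc1[C:2]#[N+:5][S-:3].c1coc([C:9]#[CH:1])n1>>Fc1ccccc1-[c:2]1[n:5][s:3][c:9](-c2ncco2)[cH:1]1`, and what barrier do I quote for it?

Two bonds have to be made, C2-C1 and S3-C9, and as drawn none has to be broken outright. The step drawn here, read from left to right, is a 1,3-dipolar cycloaddition of a nitrile sulfide to an alkyne.

Take the two molecules in turn. The nitrile sulfide is `Fc1ccccc1[C:2]#[N+:5][S-:3]`: a benzene ring with a fluorine on one ring carbon and, on the neighbouring ring carbon, the carbon C2. C2 is joined by a triple bond to N5. N5 carries the formal positive charge and is joined by a single bond to S3, which carries the formal negative charge. The reacting unit is thus a chain of three atoms, and its two ends, C2 and S3, take up the new bonds.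

The alkyne is `[CH:1]#[C:9]c1ncco1`: a five-membered oxazole ring with one oxygen and one nitrogen, and the ring carbon between those two bears C9. C9 is joined by a triple bond to C1, the end carbon, which carries a hydrogen.

As drawn, the pairing is specific: C2 bonds to the end carbon C1, and S3 bonds to C9, the carbon that bears the oxazole ring. C2-N5 and C1-C9 are each drawn as triple bonds in the reactants and stand as ring bonds in the product. N5 stays bonded to S3. The benzene ring and the oxazole ring take no part in the bond changes.

The product, `Fc1ccccc1-[c:2]1[cH:1][c:9](-c2ncco2)[s:3][n:5]1`, holds one new five-membered ring, an isothiazole, and the formal charges are gone. The fluorophenyl group now stands on C2, and the oxazole ring stands on C9, right next to sulfur.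

Counted from the separated molecules; in this class two molecules meet at the saddle point; all at B3LYP-D3(BJ)/def2-SVP, geometries and harmonic frequencies too, as ideal gases at 298.15 K and 1 atm each. Added here are the changes in zero-point energy and thermal enthalpy and the entropy term, which is minus the temperature times the change in entropy. The barrier goes from 4.6 kcal/mol in electronic energy to 17.2 kcal/mol in free energy: by +12.6 kcal/mol. Two molecules become one unit at the saddle point, so free motion turns into vibration: the entropy term alone comes to +12.4 kcal/mol. Over 337 counted reactions of the class: a median of +12.0 kcal/mol, +10.6 kcal/mol to +13.8 kcal/mol for four in five; here it lies inside that range. A margin of 1.8 kcal/mol around the electronic barrier plus 12.0 kcal/mol took in at least four in five of these reactions: keep it for a further reaction. 4.6 kcal/mol plus 12.0 kcal/mol makes 16.6 kcal/mol; computed: 17.2 kcal/mol; the gap, 0.6 kcal/mol, lies inside the margin.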